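Two bonds have to be made in `F[C:8]F.N#CC[C:4]1=[CH:5]CCCC1>>N#CC[C@:4]12CCCC[C@H:5]1[C:8]2(F)F`, C8-C4 and C8-C5. C4-C5 drops to a single bond, and nothing breaks outright. As drawn, from left to right, this step is an addition of a singlet carbene to an alkene (cyclopropanation). Partner A is `F[C:8]F`, which bears C8, and partner B is `N#CC[C:4]1=[CH:5]CCCC1`, which bears C4 and C5.

Now the groups around the reacting atoms. C8 carries two fluorines and nothing else. C4 carries the methylene that leads out to the cyano group and has no hydrogen, while C5 carries one hydrogen. The ring of partner B has six atoms; the product keeps that ring and has a three-membered ring fused onto it. The two alkene carbons therefore differ as drawn, and that opens the first question: do C8-C4 and C8-C5 stand alike at the saddle point, or does one stand apart? Then come the practical ones. Which partner gives electrons, what does it cost to bend each partner into shape, how high is the climb, and where does the step end?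

Start with the geometry. The optimised saddle point has C8-C4 at 2.52 Å and C8-C5 at 1.97 Å at the transition state. For comparison, the finished ring has a C8-C4 distance of 1.49 Å at the product end of the path and a C8-C5 distance of 1.48 Å. Distances tell only part of it, and bond orders help. By bond order is meant the Wiberg bond order in the IAO basis, by charge the IAO charge, at B3LYP-D3(BJ)/def2-SVP. The saddle point carries C8-C4 with a bond order of 0.33 at the transition state, C8-C5 with a bond order of 0.45 and C4-C5 with a bond order of 1.44. How far along the way is that? C8-C4 has made 32% of its change in bond order, and C8-C5 has made 44% of its change in bond order. On average the two forming bonds stand at 38% of their change in bond order. This is an early transition state, and along the path the bonds change in one stage.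

What is moving at this point? The structure has a single imaginary frequency of 367i cm-1. C8-C4 makes up 21% of the stretching of the two forming bonds in the imaginary mode, and C8-C5 makes up 79% of the stretching of the two forming bonds in the imaginary mode.

Next, the electrons. Partner B has given up 0.18 e of charge at the transition state, and partner A has taken up 0.18 e of charge at the transition state. Look at the alkene carbons one at a time. C4 carries 0.01 e on C4 at the reactant end of the path, then 0.06 e on C4 at the transition state. C5 carries -0.13 e on C5 at the reactant end of the path, then -0.09 e on C5 at the transition state. In the frontier orbitals, the gap from the HOMO of partner A to the LUMO of partner B at B3LYP-D3(BJ)/def2-SVP, 8.1 eV, is larger than the gap from the HOMO of partner B to the LUMO of partner A at B3LYP-D3(BJ)/def2-SVP, 4.6 eV.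

That leaves the energies, and first the convention for them: unless something else is named, an energy here is an electronic energy at ωB97M-V/def2-TZVP on geometries from B3LYP-D3(BJ)/def2-SVP in the gas phase and a barrier is counted from the complex of the two partners. What does the bending cost? The electronic distortion energy of partner A at B3LYP-D3(BJ)/def2-SVP in the gas phase, 1.5 kcal/mol, is smaller than that of partner B, 7.1 kcal/mol. Against that cost stands an electronic interaction energy of -10.3 kcal/mol between the two distorted partners at the transition state at B3LYP-D3(BJ)/def2-SVP in the gas phase.

How high is the climb? In the calculation, on the geometries optimised at B3LYP-D3(BJ)/def2-SVP, the saddle point's and those of the minima on both sides, the barrier in electronic energy above the complex of the two partners in the gas phase comes to 4.6 kcal/mol at B3LYP-D3(BJ)/def2-SVP, 7.1 kcal/mol at M06-2X/6-311+G(d,p), 6.9 kcal/mol at M06-2X/6-31G(d), 8.3 kcal/mol at ωB97X-D/6-311+G(d,p) and 10.2 kcal/mol at ωB97M-V/def2-TZVP. Where does the step end? The calculation closes it with a reaction energy that comes to -44.5 kcal/mol between the minima at the two ends of the path, in electronic energy at ωB97M-V/def2-TZVP//B3LYP-D3(BJ)/def2-SVP in the gas phase.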